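What each reacting atom carries in `C[C:3](C)=[C:8]=O.Cl[C:1]#[CH:5]>>C[C:3]1(C)[C:8](=O)[CH:5]=[C:1]1Cl`: C3 has two methyl groups, C8 has the oxygen, C1 has the chlorine and C5 has the hydrogen.

The step drawn here, read from left to right, is a [2+2] cycloaddition of a ketene with an alkyne to a cyclobutenone.

Start with the ketene. C3 and C8 are joined by a double bond, and C8 has a second double bond, to oxygen, so C8 is the middle atom of a cumulated chain of carbon, carbon and oxygen. C8 carries nothing beyond that oxygen and C3. C3 carries no hydrogen: its two methyl groups are identical as drawn, and they are its only substituents.

Now the alkyne. It has two carbons, C1 and C5, joined by a triple bond. C1 is the chlorine end and C5 the hydrogen end, so the two ends differ, and the drawing fixes which end meets which ketene carbon.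

Two bonds form. C3-C1 joins the carbon with the two methyl groups to the carbon with the chlorine. C8-C5 joins the carbon with the oxygen to the carbon with the hydrogen. Nothing leaves: every atom of both molecules is still there in the product. C3-C8 drops to a single bond. C5-C1, triple as drawn in the alkyne, is a double bond in the product.

The product has a ring of four carbons, with C3-C1 and C8-C5 as its new bonds. C3 now has four single bonds, two of them to its methyl groups. C8 is a ring carbonyl carbon, and C5 and C1 are the ring's alkene carbons, with the hydrogen on C5 and the chlorine on C1.

Gas phase, electronic energies, barriers from the separated molecules; the geometries come from B3LYP-D3(BJ)/def2-SVP.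

The barrier of this step: 29.4 kcal/mol at M06-2X/def2-TZVP; 29.7 kcal/mol at ωB97M-V/def2-TZVP; the move, +0.3 kcal/mol.

Its class, 33 steps computed alike, has a median of -0.8 kcal/mol for that change, with eight of ten from -1.4 kcal/mol to +0.3 kcal/mol: this step lies at the upper edge of that span.

For a next step of this class computed alike: add the class's median to the barrier at M06-2X/def2-TZVP and allow for 1.1 kcal/mol: in eight of ten or more of these steps the sum lay that near the barrier at ωB97M-V/def2-TZVP.

For this step the sum is 28.6 kcal/mol and the barrier at ωB97M-V/def2-TZVP 29.7 kcal/mol: 1.1 kcal/mol apart, within the allowance; without the median added the miss is 0.3 kcal/mol; this step is one of the 33 steps counted.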